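`C[C@H:1]1[CH:9]=[CH:3][CH2:2][N:8]=[N:5]1>>C/[CH:1]=[CH:9]\[CH:3]=[CH2:2].[N:8]#[N:5]`

`O=C(C(F)(F)F)[C@H:1]1[CH:9]=[CH:3][CH2:2][N:8]=[N:5]1>>O=C(C(F)(F)F)/[CH:1]=[CH:9]\[CH:3]=[CH2:2].[N:8]#[N:5]`

The two reactions drawn here belong to one class: read from left to right, each is a retro-Diels-Alder loss of dinitrogen from a 3,6-dihydropyridazine to a diene.

The single change between the two structures is the group on C1: a methyl group in the methyl member, a trifluoroacetyl group in the trifluoroacetyl member. The rest of the drawing is shared. Each reactant is a six-membered ring with two neighbouring nitrogens joined by a double bond, plus one carbon-carbon double bond. Going round the ring: C1, C9, C3, C2, N8, N5, and back to C1. C9 and C3 carry the carbon-carbon double bond, C2 is a methylene, and C1 carries one hydrogen plus the group.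

In both members two bonds break, C1-N5 and C2-N8, and no pair of separate atoms gets joined. C1-C9 rises to a double bond, C3-C2 rises to a double bond, C9-C3 drops to a single bond, and N8-N5 goes from double to triple.

The group stands directly on C1, an atom of the breaking bond C1-N5. In the trifluoroacetyl member, the atom attached to C1 is the carbonyl carbon, which carries the trifluoromethyl group. C2, at the other breaking bond, bears hydrogens alone.

The products are dinitrogen and an open-chain diene running C1, C9, C3, C2, with the group on C1 drawn cis to C3 across C1-C9.

No structure is optimised anew for the other kind of energy: geometries and harmonic frequencies are those of B3LYP-D3(BJ)/def2-SVP; both members' barriers are counted from the reactant at its lowest located minimum; two barriers that lie 1.0 kcal/mol or less apart count as too close to call; the level and the medium stay the same throughout: B3LYP-D3(BJ)/def2-SVP, in the gas phase; for the free energies every molecule counts as an ideal gas at 1 atm and 298.15 K. In electronic energy the calculation gives 11.9 kcal/mol for the methyl member and 5.2 kcal/mol for the trifluoroacetyl member, a gap of 6.7 kcal/mol with the trifluoroacetyl member as the lower. The methyl member comes to a barrier of 9.8 kcal/mol in free energy, the trifluoroacetyl member to one of 3.7 kcal/mol; between the two lies a gap of 6.1 kcal/mol, the trifluoroacetyl member being the lower. From electronic energy to free energy the methyl member's barrier moves by -2.1 kcal/mol and the trifluoroacetyl member's by -1.5 kcal/mol: the gap (the trifluoroacetyl member's barrier less the methyl member's) goes from -6.7 kcal/mol to -6.1 kcal/mol and so moves by 0.6 kcal/mol. Among 315 counted pairs that 253 reactions of the class form, a single barrier moves by a median of 1.8 kcal/mol, the gap of a pair by a median of 0.4 kcal/mol, signs left aside; eight of ten gaps stay within 0.7 kcal/mol; counted over the 144 pairs whose gap is called in electronic energy: the same order in free energy in 120, the other order in none, too close to call in 24; this pair is among those counted. Turning to a further pair of the class, carry the gap over from electronic energy to free energy unchanged and allow 0.7 kcal/mol, which covers eight cases of ten; against a gap's 0.4 kcal/mol, a barrier's own median move is 1.8 kcal/mol: twice as much or more; none of these numbers says how accurate the harmonic treatment is. With 0.6 kcal/mol, the move of this pair's gap lies within the allowance of 0.7 kcal/mol; the trifluoroacetyl member has the lower barrier in electronic energy and in free energy alike: the order holds.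

How often such an estimate holds was counted on some computed cases of the class; for further cases it may hold less often.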